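`Oc1[nH]c[cH:2][n:3]1`

Here are the bonds to watch, N3-H2 and C2-H2, in the reaction as drawn: `Oc1[nH]c[cH:2][n:3]1>>O[c+]1[nH]c[c-:2][nH:3]1`. The class of this step gathers steps that start from one molecule, drawn from two public data sets and recomputed at one level, in each of which, as here, a hydrogen-nitrogen bond forms and a carbon-hydrogen bond breaks. In the steps of one class the same bonds change and the same ones share an atom; the members have at most 9 non-hydrogen atoms.

What molecule do you start from? It is a five-membered ring of three carbons and two nitrogens, with a hydroxyl group on one of the carbons. That carbon is bonded to both nitrogens. One of these nitrogens bears a hydrogen. The other is N3, which bears no hydrogen in the reactant and has no formal charge. Where do you find C2? It is the ring neighbour of N3, and it bears H2. Its other ring neighbour is the remaining carbon, which has a hydrogen of its own. You can see that the two reacting heavy atoms are directly bonded to each other. How many bonds change, then? Two: C2-H2 breaks and N3-H2 forms, in the same step. What is new in the product? N3 now bears the former H2, and each of the two nitrogens has a hydrogen. C2 bears no hydrogen and carries a formal negative charge. The carbon with the hydroxyl group carries a formal positive charge, and the two charges leave the molecule neutral as drawn.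

One level throughout, B3LYP-D3(BJ)/def2-SVP, geometries and harmonic frequencies included; 298.15 K, an ideal gas at 1 atm; in this class one molecule passes through the saddle point; each barrier is taken from the minimum at the reactant end of the path. From electronic to Gibbs free energy a barrier adds three changes: zero-point energy, thermal enthalpy, and entropy times minus the temperature. This step has an electronic barrier of 89.6 kcal/mol; in free energy it stands at 85.3 kcal/mol: a correction of -4.3 kcal/mol. -0.1 kcal/mol is the entropy term by itself: translation and nearly all rotation of the single molecule carry through to the saddle point unchanged. 197 steps of the class are counted: their median correction is -3.7 kcal/mol, and four of five run from -4.4 kcal/mol to -3.0 kcal/mol; this step's correction lies inside that range. Taking 3.7 kcal/mol off the electronic barrier of each of these steps gave the one in free energy to within 0.7 kcal/mol in at least four cases in five: the margin to keep. On this step the rule predicts 85.9 kcal/mol, the calculation finds 85.3 kcal/mol, 0.6 kcal/mol away, inside the margin.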